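The forecaster thought first of the richer nitrogen of one molecule and the electrophilic carbon of the other. I begin there too, with the drawing. Here is the step as drawn: `C[N+:2](=[CH2:8])[N-:3]C(=O)C(F)(F)F.O=[N+]([O-])[CH:6]=[CH2:5]>>C[N:2]1[CH2:8][C@@H:6]([N+](=O)[O-])[CH2:5][N:3]1C(=O)C(F)(F)F`.

As drawn, from left to right, this step is a 1,3-dipolar cycloaddition of an azomethine imine to an alkene.

Partner A is `[CH2:8]=[N+:2](C)[N-:3]C(=O)C(F)(F)F`, which bears N2, N3 and C8, and partner B is `[CH2:5]=[CH:6][N+](=O)[O-]`, which bears C5 and C6.

I read the drawing atom by atom. N2 carries a methyl group and a formal plus charge. N2 is double-bonded to C8, a methylene end. N3 carries a formal minus charge and the trifluoroacetyl group. C6 bears the nitro group. C6 is double-bonded to C5, the other methylene end. I commit to the bond changes next. C8-C6 forms. N3-C5 forms. C8-N2 drops to a single bond. C6-C5 drops to a single bond. The product holds a five-membered ring.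

Now I retell the forecaster's reasoning. The forecaster reasoned that N3 was the richer end of partner A. It reasoned that C5 was the more electrophilic end of partner B. The forecaster expected N3-C5 to be the more advanced bond, since it joined the best donor site to the best acceptor site. C8-C6 should lag, since the nitro group would withdraw density from C6. C8 was not expected to be strongly nucleophilic. The forecaster argued that the strong acceptor on the alkene would lower the barrier relative to an unactivated partner. It guessed one figure for the barrier and one distance for each new bond. The forecaster judged the overall position central, with one bond advanced and the other far from formed.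

I leave those guesses as they stand and open the calculation. What do the frontier orbitals of the two molecules look like? Partner A has the HOMO of partner A at -6.8 eV at B3LYP-D3(BJ)/def2-SVP and the LUMO of partner A at -2.4 eV at B3LYP-D3(BJ)/def2-SVP. Partner B has the HOMO of partner B at -8.2 eV at B3LYP-D3(BJ)/def2-SVP and the LUMO of partner B at -2.7 eV at B3LYP-D3(BJ)/def2-SVP. I pair each HOMO with the LUMO of the other molecule. The gap from the HOMO of partner A to the LUMO of partner B at B3LYP-D3(BJ)/def2-SVP, 4.1 eV, is smaller than the gap from the HOMO of partner B to the LUMO of partner A at B3LYP-D3(BJ)/def2-SVP, 5.8 eV.

What does the path look like? The path runs in one stage. I stay at its saddle point, the exo transition state. That point has a single imaginary frequency of 290i cm-1. I ask what this motion does to the two new bonds. C8-C6 makes up 68% of the stretching of the two forming bonds in the imaginary mode, and N3-C5 makes up 32% of the stretching of the two forming bonds in the imaginary mode.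

Now the distances themselves. I take C8-C6. The optimised structure has a C8-C6 distance of 2.37 Å at the transition state. The forecast of 2.50 Å for C8-C6 proved 0.13 Å too long, which counts as a hit. I move to N3-C5. The same structure has an N3-C5 distance of 2.09 Å. The forecast of 2.00 Å for N3-C5 proved 0.09 Å too short, which counts as a hit. Where do these atoms end up? The product end of the path has a C8-C6 distance of 1.55 Å at the product end of the path and an N3-C5 distance of 1.48 Å.

Distances are one measure, and I want a second. By bond order is meant the Wiberg bond order in the IAO basis, by charge the IAO charge, at B3LYP-D3(BJ)/def2-SVP. Back at the saddle point, I read a bond order of 0.26 for C8-C6 at the transition state and a bond order of 0.37 for N3-C5. The two drawn double bonds stand at a bond order of 1.49 for C8-N2 and a bond order of 1.49 for C6-C5. How far have the new bonds come? C8-C6 has covered 27% of the way to its product bond order, and N3-C5 has covered 38% of the way to its product bond order. The two forming bonds have made 32% of their change in bond order on average. The blind forecast that the transition state would be central does not hold: this is an early transition state. Beside that stands a synchronicity of 0.84 at the transition state.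

What about charge between the two molecules? Partner A has given up 0.12 e of charge at the transition state, and partner B has taken up 0.12 e of charge at the transition state.

One question remains, the height of the climb. Unless something else is named, an energy here is an electronic energy at ωB97M-V/def2-TZVP on geometries from B3LYP-D3(BJ)/def2-SVP in the gas phase and a barrier is counted from the complex of the two partners. From end to end of the path, the calculation has a reaction energy of -39.2 kcal/mol at ωB97M-V/def2-TZVP//B3LYP-D3(BJ)/def2-SVP in the gas phase, in electronic energy, between the minima at the two ends of the path. The climb itself comes out as a barrier of 9.4 kcal/mol at ωB97M-V/def2-TZVP//B3LYP-D3(BJ)/def2-SVP in the gas phase, in electronic energy, above the complex of the two partners. The blind forecast of 12.0 kcal/mol for the barrier in electronic energy above the complex of the two partners at ωB97M-V/def2-TZVP//B3LYP-D3(BJ)/def2-SVP in the gas phase proved 2.6 kcal/mol too high.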